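Reactant end of the path, every bond still as drawn on the left. The step, with labels on the reacting atoms: `C[C:8]#[N+:9][N-:2]c1ccc([N+](=O)[O-])cc1.[CH2:3]=[O:4]>>C[C:8]1=[N:9][N:2](c2ccc([N+](=O)[O-])cc2)[CH2:3][O:4]1`. As drawn, from left to right, this step is a 1,3-dipolar cycloaddition of a nitrile imine to a carbonyl group.

Take the left partner, an open chain. C8 carries a methyl group and is triple-bonded to N9, which bears the formal plus charge. N9 is joined to N2, which bears the formal minus charge and the aryl ring; the nitro group stands on the ring carbon opposite N2. The other partner has two heavy atoms: C3, with two hydrogens, double-bonded to O4.

Now the right side. The drawn product holds a five-membered ring, and the formal charges of the chain are gone; the nitro group keeps its own. The new ring is made up of C8, N9, N2, C3 and O4. Two bonds form, C8-O4 and N2-C3. O4-C3 drops to a single bond. C8-N9 is drawn triple on the left and double on the right. In the product C8 holds the methyl group, N9 and O4, and N2 holds N9, the aryl ring and C3. The aryl ring and the nitro group are drawn alike on both sides, and so is the methyl group.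

Conventions for these notes: energies are given in electronic energy at B3LYP-D3(BJ)/def2-SVP in the gas phase and a barrier is counted from the complex of the two partners, unless something else is named. For the bonds, bond orders are Wiberg bond orders in the IAO basis.

The atoms to watch along the computed path are C8 and O4 on one side, N2 and C3 on the other: once 3% of the stretch of the path in which the bonds change lies behind, the electronic energy at B3LYP-D3(BJ)/def2-SVP in the gas phase has come to 2.4 kcal/mol above the complex of the two partners; C8-O4 measures 2.57 Å (bond order 0.04), N2-C3 measures 2.44 Å (0.12).

Where does the transition state lie? The transition state is reached at 38% of the stretch of the path in which the bonds change. How high does it stand? The calculation has a 5.6 kcal/mol barrier in electronic energy above the complex of the two partners at B3LYP-D3(BJ)/def2-SVP in the gas phase. Right beside it stands a 6.3 kcal/mol barrier in electronic energy above the complex of the two partners at ωB97M-V/def2-TZVP//B3LYP-D3(BJ)/def2-SVP in the gas phase. How far have the bond changes come at that saddle point? Judged by how far the bond changes have come at the transition state, 23% on average (under 40% early, over 60% late), the transition state is early; the per cent of the stretch says where it lies on the way, which is another measure. The path runs in one stage.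

Now C8-O4 and N2-C3 once more, on the other side of the saddle point: once 76% of the stretch of the path in which the bonds change lies behind, the electronic energy at B3LYP-D3(BJ)/def2-SVP in the gas phase has come to 14.5 kcal/mol below the complex of the two partners; C8-O4 measures 1.64 Å (bond order 0.75), N2-C3 measures 1.84 Å (0.72).

At 76% of that stretch the path is not yet at its end: the energy there lies 35.2 kcal/mol above the minimum at the product end of the path. For the whole step the calculation gives a reaction energy of -49.7 kcal/mol in electronic energy between the minima at the two ends of the path at B3LYP-D3(BJ)/def2-SVP in the gas phase.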